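Start with what you can read off the drawing, the groups on and next to the reacting atoms: `CC(C)(C)/[CH:9]=[CH:4]/[CH2:6][SiH:3](C)C>>CC(C)(C)[C@H:9]([SiH:3](C)C)[CH:4]=[CH2:6]`. The step drawn here, read from left to right, is a 1,3-silyl shift of an allylsilane. What do you find on the left? Si3 carries one hydrogen and two methyl groups, and its fourth bond runs to C6, a methylene carbon. C6 is joined to C4, and C4 is double-bonded to C9, which bears one hydrogen and a tert-butyl group. The tert-butyl group and C6 stand trans across that double bond. What stands on the right? You have an isomer of the reactant, with a vinyl group at its end: C6 is now a terminal methylene carbon, and C4 is its partner in the double bond. Which bonds have changed? Si3-C9 is new on the product side, and Si3-C6 is gone. C6-C4 rises to a double bond, and C4-C9 drops to a single bond. What does C9 look like now? It holds four different groups: the silyl group, the tert-butyl group, the vinyl group and a hydrogen. That makes it a stereocentre, drawn as one configuration.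

Both levels are run on one set of geometries, from B3LYP-D3(BJ)/def2-SVP; all energies are electronic energies in the gas phase; each reaction energy is taken between the reactant and the product, each at its lowest located minimum. At B3LYP/def2-SVP this step's reaction energy is 8.2 kcal/mol; at B3LYP-D3(BJ)/def2-SVP it is 4.2 kcal/mol; that is a shift of -4.0 kcal/mol. Over 227 counted steps of this class, the same change of level shifts the reaction energy by -2.0 kcal/mol in the median, by -2.8 kcal/mol to -0.7 kcal/mol in eight of ten; this step is among those counted and lies under that span. For a further step in this class, take 2.0 kcal/mol off the value at B3LYP/def2-SVP, and the result estimates its reaction energy at B3LYP-D3(BJ)/def2-SVP, usually to within 1.3 kcal/mol, that span's farthest reach from its median; it is the shift's spread that the margin measures: how near either level comes to the true value is another matter. On this step: 8.2 kcal/mol less 2.0 kcal/mol gives 6.2 kcal/mol; at B3LYP-D3(BJ)/def2-SVP the calculation gives 4.2 kcal/mol; 2.0 kcal/mol apart, outside the margin.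

How often such an estimate holds was counted on some computed cases of the class; for further cases it may hold less often.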